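Beyond hydrogen, an ethyl group and a methoxy-substituted phenyl ring are the only substituents at the reacting atoms in `CC[C:3]#[N+:1][CH2-:5].COc1ccc([C:6]#[CH:8])cc1>>CC[C:3]1=[N:1][CH2:5][C:6](c2ccc(OC)cc2)=[CH:8]1`. The step drawn here, read from left to right, is a 1,3-dipolar cycloaddition of a nitrile ylide to an alkyne. In the ylide, `CC[C:3]#[N+:1][CH2-:5]`, the reacting chain runs C3, N1, C5. C3 bears the ethyl group and is joined to N1 by a triple bond; N1 carries the formal positive charge and has its two carbon neighbours as its only partners; C5 is a methylene end with two hydrogens and the formal negative charge. In the alkyne, `COc1ccc([C:6]#[CH:8])cc1`, C6 bears the phenyl ring, whose methoxy group stands para to the alkyne, and C8 is the terminal carbon with its one hydrogen. The drawing joins the ends of the two molecules in one sense: the ethyl-bearing C3 meets the hydrogen-bearing C8, and the methylene C5 meets the aryl-bearing C6. Two bonds form, C3-C8 and C5-C6. C8-C6, drawn triple in the alkyne, is drawn double on the product side. The product, `CC[C:3]1=[N:1][CH2:5][C:6](c2ccc(OC)cc2)=[CH:8]1`, carries no formal charge; it is a five-membered ring of C3, N1, C5, C6 and C8, in which C3 bears the ethyl group and a double bond to N1, C6 bears the aryl ring and a double bond to C8, and C5 is a ring methylene. The geometries come from B3LYP-D3(BJ)/def2-SVP; the barriers, electronic energies in the gas phase, count from the separated molecules. At M06-2X/def2-TZVP this step's barrier is 9.2 kcal/mol, at ωB97M-V/def2-TZVP 8.8 kcal/mol: a move by -0.4 kcal/mol. Among the 143 steps of its class computed alike the median move is -0.4 kcal/mol; between -0.7 kcal/mol and 0.0 kcal/mol lie eight of ten: this step lies inside that span. In the median the class hardly moves, by -0.4 kcal/mol: what matters is the allowance; the barrier at ωB97M-V/def2-TZVP of a next step computed alike is estimated by its barrier at M06-2X/def2-TZVP with the class's median added, give or take 0.4 kcal/mol: in the class itself that held for eight of ten or more of the steps. Left as it stands, this step's 9.2 kcal/mol at M06-2X/def2-TZVP lies 0.4 kcal/mol from its barrier at ωB97M-V/def2-TZVP; adding the median gives 8.8 kcal/mol and leaves 0.0 kcal/mol: within the allowance. This step does not belong to the 143 steps counted.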